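Which groups sit on the reacting atoms? In the bicyclic reactant, `CC(=O)N[C@H]1C[C@@H:8]2[N:6]=[N:4][C@@:9]1(C)[N:2]=[N:1]2`, C9 carries a methyl group and C8 carries a hydrogen. Three bridges join C8 and C9: two azo bridges and a two-carbon bridge. N1 and N2 form one azo bridge, and N4 and N6 form the other. The carbon bridge holds a methylene group on C8 and, next to C9, the ring carbon that bears the acetamide group.

What must change in these bonds? C9-N2 and N1-C8 break, and N1 and N2 leave as dinitrogen. C9-N4 rises to a double bond, C8-N6 rises to a double bond, N1-N2 rises to a triple bond and N6-N4 drops to a single bond. What remains is the six-membered ring of `CC(=O)N[C@H]1CC=NN=C1C`.

What might one foresee from these structures alone? The forecaster reasoned that the release of dinitrogen and the conjugation gained should give the step a strong driving force. It reasoned that this force should hold the barrier down and bring an early transition state.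

And how would the two bridge bonds share the work? The forecaster reasoned that the bond from nitrogen to the more substituted C9 would be the weaker one. It expected the methyl group on C9 to ease the stretching of C9-N2. The forecaster concluded that C9-N2 would change before N1-C8.

Would anything be met on the way? The forecaster expected no intermediate. It reasoned that the second bond would have no cause to resist once the first had loosened. The path should therefore run in one stage through one transition state.

Two conventions are needed before any number. The bond orders are of Wiberg's kind, in the IAO basis and the charges are IAO charges. For the energies, barriers are counted from the minimum at the reactant end of the path; unless something else is named they are given in electronic energy, in the gas phase, at B3LYP-D3(BJ)/def2-SVP.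

Where do the atoms stand near the reactant end? Look at the two bridge bonds there. 4% into the stretch of the path in which the bonds change, the electronic energy at B3LYP-D3(BJ)/def2-SVP in the gas phase stands at 2.4 kcal/mol above the minimum at the reactant end of the path; C9-N2 is 1.58 Å long (bond order 0.86), N1-C8 is 1.54 Å long (0.90).

How high is the top of the climb? The calculation gives a barrier of 9.5 kcal/mol in electronic energy above the minimum at the reactant end of the path at B3LYP-D3(BJ)/def2-SVP in the gas phase. Beside it stands a barrier of 12.6 kcal/mol in electronic energy above the minimum at the reactant end of the path at ωB97M-V/def2-TZVP//B3LYP-D3(BJ)/def2-SVP in the gas phase. The blind forecast of 12.0 kcal/mol for the barrier in electronic energy above the minimum at the reactant end of the path at B3LYP-D3(BJ)/def2-SVP in the gas phase lies 2.5 kcal/mol over the calculated value.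

Where on the path does this top lie? The transition state comes at 30% of the stretch of the path in which the bonds change. The blind forecast that the transition state would be early does not hold: judged by how far the bond changes have come, the transition state is central.

What is the sequence of the two bridge bonds? C9-N2 reaches half of its change at 34% of the stretch of the path in which the bonds change, and N1-C8 reaches half of its change at 36% of that stretch. At the transition state, C9-N2 and N1-C8 are about equally far along. Regarding the sequence, the blind forecast that C9-N2 would change before N1-C8 along the path does not hold: along the path C9-N2 and N1-C8 change together.

What do the same two bonds look like beyond the transition state? The next point to inspect lies on the product side of the path. 75% into the stretch of the path in which the bonds change, the electronic energy at B3LYP-D3(BJ)/def2-SVP in the gas phase stands at 10.7 kcal/mol below the minimum at the reactant end of the path; C9-N2 is 2.25 Å long (bond order 0.11), N1-C8 is 2.26 Å long (0.12).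

How many stages does the whole path take? The blind forecast that the path would run in one stage holds: along the path the bonds change in one stage.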